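Exam question: how high is the barrier of the step below, and how long are its two breaking and forming bonds at the transition state?

The forecaster could see the structures, the bonds that change, the level and the medium; it could see no number of the calculation. The step as drawn is `CC[C@H](C)[C@H]1C(=O)NC(=O)[C@H](c2ccccc2)[N@+:4]1([CH2:2][CH:1]=[CH2:6])[O-:9]>>[CH2:6]([O:9][N:4]1[C@H](C(NC(=O)[C@@H]1[C@@H](C)CC)=O)c1ccccc1)[CH:1]=[CH2:2]`.

This is a [2,3]-sigmatropic shift of an N-allyl amine oxide.

In the reactant, O9 is bonded to N4 alone and carries a negative formal charge, while N4 carries a positive one. N4 also bears the allyl chain through C2, and C6 is the terminal alkene carbon of that chain. The ring around N4 holds two carbonyl groups and bears a phenyl group and a sec-butyl group. Comparing the reactant with the product, C6-O9 forms, C2-N4 breaks, C1-C2 turns into a double bond and C6-C1 falls to a single bond.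

The forecaster reasoned that the charge separation in the reactant was poorly stabilised and that the transition state would disperse it. It expected the withdrawing groups near N4 to make O9 less nucleophilic and to make N4 a better leaving centre. The forecaster judged that these two effects would largely cancel. From these points the forecaster inferred a single figure for the barrier. For the geometry, the forecaster argued that a step releasing energy should have an early transition state. It expected the weak bond between C2 and the cationic nitrogen to yield readily. The forming C6-O9 bond should remain long at that point.

A neural network potential named OrbMol v2 supplied both geometries and energies. Numbers mean gas-phase electronic energy, measured from the starting minimum, unless noted.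

Energetically, the step comes with a -16.2 kcal/mol reaction energy between the minima at either end. For the climb to the saddle point, the computation shows a barrier that comes to 20.2 kcal/mol. The blind forecast of 15.0 kcal/mol for the barrier ended up 5.2 kcal/mol too low. The barrier comes from one starting conformer.

How far have the bonds changed at the saddle point? The bond orders are Wiberg's, from GFN2-xTB. The transition state carries a C6-O9 bond order of 0.40 in the transition structure and a C2-N4 bond order of 0.36. Within the allyl chain it has a C1-C2 bond order of 1.46 and a C6-C1 bond order of 1.46.

Now the lengths. The optimised structures have C6-O9 at 1.43 Å in the path's last minimum and C6-O9 measuring 2.00 Å at the transition state. The guess of 2.10 Å for C6-O9 proved 0.10 Å too long. On the side of the bond that breaks, the computation returns C2-N4 at 1.52 Å at the path's reactant end and C2-N4 measuring 2.00 Å at the transition state. The guess of 1.95 Å for C2-N4 was 0.05 Å too short. The potential stands in for ωB97M-V/def2-TZVPD. The energy of the saddle point was lowered by three tenths of a kcal/mol, to agree with DFT on steps of this kind.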